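`O=[C:8]([CH:2]=[N+:1]=[N-:5])[CH2:7]C1OCCO1>>[N:5]#[N:1].O=[C:8]=[CH:2][CH2:7]C1OCCO1`

`CC(=O)N(C)[CH2:7][C:8](=O)[CH:2]=[N+:1]=[N-:5]>>CC(=O)N(C)[CH2:7][CH:2]=[C:8]=O.[N:1]#[N:5]`

Each of the two reactions drawn here, read from left to right, is a Wolff rearrangement.

Same skeleton in the 1,3-dioxolan-2-yl member and the acetyl(methyl)amino member: a diazo ketone, with the carbonyl carbon C8 standing between the diazo carbon C2 and the methylene carbon C7. C2 carries one hydrogen and the diazo nitrogens, with N1 bonded to C2 and N5 at the end. Bond changes, identical in both: C7-C2 forms, C7-C8 breaks, C2-N1 breaks. C8-C2 rises to a double bond, N1-N5 rises to a triple bond, and the carbonyl oxygen stays on C8.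

The one group that is changed sits on C7, and C7 is itself a reacting atom: it gains the bond to C2 and loses the bond to C8. In the 1,3-dioxolan-2-yl member that group is a saturated cyclic acetal, attached through the carbon between its two oxygens. This ring has five atoms: three carbons and two oxygens. In the acetyl(methyl)amino member C7 is bonded to a nitrogen that also carries a methyl group and an acetyl group.

Products in both: dinitrogen, made of N1 and N5, and a ketene, whose C8 is doubly bonded to its oxygen and to C2, with C2 keeping its hydrogen and bonded to C7. Each ketene keeps its member's group on C7.

A gap is called only where it is larger than 1.0 kcal/mol; a barrier means, for both members, the height above the reactant at its lowest located minimum; electronic energy and the gas phase hold for every barrier here; the energies at both levels rest on the geometries optimised at B3LYP-D3(BJ)/def2-SVP.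

At M06-2X/def2-TZVP the calculation gives 36.8 kcal/mol for the 1,3-dioxolan-2-yl member and 41.4 kcal/mol for the acetyl(methyl)amino member: the 1,3-dioxolan-2-yl member has the lower one, by 4.6 kcal/mol.

At ωB97M-V/def2-TZVP the barrier is 32.4 kcal/mol for the 1,3-dioxolan-2-yl member and 37.9 kcal/mol for the acetyl(methyl)amino member: the 1,3-dioxolan-2-yl member has the lower one, by 5.5 kcal/mol.

The barriers move by -4.4 kcal/mol for the 1,3-dioxolan-2-yl member and by -3.5 kcal/mol for the acetyl(methyl)amino member between M06-2X/def2-TZVP and ωB97M-V/def2-TZVP: the gap (the acetyl(methyl)amino member's barrier less the 1,3-dioxolan-2-yl member's) goes from +4.6 kcal/mol to +5.5 kcal/mol and so moves by 0.9 kcal/mol.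

Among 135 counted pairs that 108 reactions of the class form, a barrier's move has a median size of 4.1 kcal/mol, a gap's move one of 0.3 kcal/mol, and eight of ten gaps move by no more than 0.5 kcal/mol; of the 82 pairs whose gap is called at M06-2X/def2-TZVP, the order is kept at ωB97M-V/def2-TZVP by 81, turned round by none and too close to call for 1; this pair is one of those counted.

When a further pair of the class is taken up, the estimate of the gap at ωB97M-V/def2-TZVP is the gap at M06-2X/def2-TZVP, to within 0.5 kcal/mol in eight cases of ten; a barrier by itself moves by 4.1 kcal/mol in the median, at least twice as far as a gap (0.3 kcal/mol); how true either level is lies outside these numbers.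

This pair's own move of the gap, 0.9 kcal/mol, lies beyond the 0.5 kcal/mol of eight in ten; the order of the two holds, with the 1,3-dioxolan-2-yl member the lower at M06-2X/def2-TZVP as at ωB97M-V/def2-TZVP.

How often such an estimate holds was counted on some computed cases of the class; for further cases it may hold less often.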